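We have this on the board: `C[C:4]#[N+:2][CH2-:6].C/[CH:3]=[CH:7]\C=O>>C[C:4]1=[N:2][CH2:6][C@@H:3](C)[C@H:7]1C=O`. Let us read the left-hand molecule atom by atom. C4 carries a methyl group and is joined to N2 by a triple bond as drawn. N2 bears the formal positive charge and has C6 as its other neighbour. C6 is a methylene end with the formal negative charge. In the second molecule C3 and C7 share the double bond, each with one hydrogen. C3 carries a methyl group, and C7 carries the carbonyl group; as drawn, these two groups stand on the same side of the double bond.

As drawn, from left to right, this step is a 1,3-dipolar cycloaddition of a nitrile ylide to an alkene.

Now the connections. C4-C7 is a new bond and C6-C3 is a new bond. C7-C3 drops to a single bond. The drawn product keeps the methyl group on C4, the methyl group on C3 and the carbonyl group on C7, and N2 ends doubly bonded to C4. The ring in the drawn product has five members, one of them nitrogen.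

What stays open is the path itself: its transition state, its height, and how the energy and the two new bonds stand at points along it. Two conventions go on the board. Unless something else is named, an energy here is an electronic energy at B3LYP-D3(BJ)/def2-SVP in the gas phase and a barrier is counted from the complex of the two partners. Charges are IAO charges and bond orders are Wiberg bond orders in the IAO basis.

Where does the transition state lie? The transition state lies at 31% of the stretch of the path in which the bonds change. How high is it? The climb to it comes out as a 4.5 kcal/mol barrier at B3LYP-D3(BJ)/def2-SVP in the gas phase, in electronic energy, above the complex of the two partners. Beside it stands a 6.0 kcal/mol barrier at ωB97M-V/def2-TZVP//B3LYP-D3(BJ)/def2-SVP in the gas phase, in electronic energy, above the complex of the two partners. How early or late is the transition state by its bonds? Early or late is judged here by the bond orders: on average the two forming bonds have come 19% of their way at the transition state (early under 40%, late over 60%), which makes it early; the place on the way, in per cent of the stretch, is a second measure. The path runs in one stage. The transition state has the s-trans shape: the oxygen of the carbonyl group on C7 lies on the side of its bond to C7 away from the double bond C7-C3.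

Looking at C4-C7 and C6-C3, we find that at 50% of the stretch of the path in which the bonds change, the electronic energy at B3LYP-D3(BJ)/def2-SVP in the gas phase is 0.1 kcal/mol above the complex of the two partners, with C4-C7 at 2.41 Å (bond order 0.28), C6-C3 at 2.12 Å (0.54). Staying with C4-C7 and C6-C3, we see that at 99% of that stretch the energy is -49.0 kcal/mol, with C4-C7 at 1.70 Å (bond order 0.85), C6-C3 at 1.57 Å (0.96).

The path goes on beyond the point at 99% of that stretch: the energy there is still 9.8 kcal/mol above the minimum at the product end of the path. The calculation gives a reaction energy of -58.8 kcal/mol at B3LYP-D3(BJ)/def2-SVP in the gas phase, in electronic energy, between the minima at the two ends of the path. For steps of this kind the more reliable ωB97M-V/def2-TZVP puts the reaction energy about 8 kcal/mol lower than B3LYP-D3(BJ)/def2-SVP does, which would make it about -67 kcal/mol for this step.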